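At the reactant end of the path, before any bond has started to change, there is one molecule, and the step as drawn turns it into one other molecule: `CCOC(=O)/[CH:9]=[CH:3]/[CH2:4][O:6][C:2]#[N:1]>>CCOC(=O)[C@H:9]([CH:3]=[CH2:4])[N:1]=[C:2]=[O:6]`. The step drawn here, read from left to right, is a [3,3]-sigmatropic rearrangement of an allylic cyanate or thiocyanate to an isocyanate or isothiocyanate.

What is the reactant? It is `CCOC(=O)/[CH:9]=[CH:3]/[CH2:4][O:6][C:2]#[N:1]`, an ethyl ester with a chain of three carbons, C9, C3 and C4, beyond the ester carbonyl. The double bond lies between C9 and C3 and is drawn trans. C4 is a methylene carbon bonded to O6. O6 is bonded to C2, and C2 is joined to N1 by a triple bond. The far end of the molecule is therefore a cyano group on oxygen.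

What is the product? It is `[CH2:4]=[CH:3][C@H:9]([N:1]=[C:2]=[O:6])C(=O)OCC`, an isocyanate and still an ethyl ester. C9 is now a saturated carbon, drawn with one defined configuration, and it holds N1. C3 is double-bonded to C4, which has become a methylene end. N1 is double-bonded to C2, and C2 is double-bonded to O6.

Which bonds change between these two structures? One bond forms, N1-C9, and one breaks, O6-C4. The cyano end thus moves from C4 at one end of the chain to C9 at the other, and it is attached through nitrogen in place of oxygen. Four further bonds change in the same step. C2-O6 rises to a double bond, and C4-C3 rises to a double bond. C3-C9 drops to a single bond. N1-C2 is drawn triple in the reactant and double in the product.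

What does the step bear at its reacting atoms? C9 carries the ester group and one hydrogen. C3 carries one hydrogen, and C4 carries two. C2 carries no hydrogen and is bonded to N1 and O6 alone. The ester group is the one substituent on the chain, and its ethyl group is bonded to none of the reacting atoms.

Which atoms make up the saddle point's ring? The reacting atoms form a ring of six atoms there: N1, C2, O6, C4, C3 and C9.

How far along the path does that saddle point lie?

How far a bond has come means the share that it has made of its change in Wiberg bond order between the path's two ends; energies are electronic, at B3LYP-D3(BJ)/def2-SVP, in the gas phase, counted from the minimum at the reactant end of the path. The step has a barrier of 15.4 kcal/mol and a reaction energy of -27.9 kcal/mol. At the saddle point N1-C9 measures 2.41 Å (bond order 0.18) and O6-C4 measures 2.03 Å (bond order 0.35). 39%: so far, on the mean, the two forming and breaking bonds have come at the saddle point; over 162 steps of the class, computed alike, the median is 38%, and the middle eight tenths run from 34% to 41%: this step lies inside that span. These steps split at their median reaction energy, -29.8 kcal/mol: the more downhill half has its saddle points at a median of 36%, the other half at 40%: in this class the bonds have come less far at the saddle points of the more downhill steps; this step is of the less downhill half. Its class beside two others computed alike, in the order of their median reaction energies; each gives that median and the median of how far the bonds have come at the saddle points: a 1,3-dipolar cycloaddition of a nitrile oxide to an alkyne, 118 steps: -76.2 kcal/mol, 18%; this step's class, 162 steps: -29.8 kcal/mol, 38%; a 1,3-dipolar cycloaddition of nitrous oxide to an alkene, 71 steps: +0.9 kcal/mol, 42%. At the more reliable ωB97M-V/def2-TZVP the median reaction energy for the 1,3-dipolar cycloaddition of nitrous oxide to an alkene would be about -5 kcal/mol in place of +0.9 kcal/mol, so over half of the steps counted for it are downhill, not uphill.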